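The question is which bonds change in `c1ccc([C:1]#[N+:8][CH2-:3])cc1.c1ccc([C:2]#[CH:7])nc1>>c1ccc([C:1]2=[N:8][CH2:3][C:2](c3ccccn3)=[CH:7]2)cc1`, where its transition state lies and how high its barrier stands.

On the left, `c1ccc([C:1]#[N+:8][CH2-:3])cc1` has a phenyl ring on C1. C1 is bonded to N8, and N8 is bonded to C3, a methylene end, which gives a chain of three atoms, C1, N8 and C3, with the phenyl ring at one end of it. The partner `c1ccc([C:2]#[CH:7])nc1` is a terminal alkyne: C7 carries the hydrogen, and C2 carries a pyridine ring, joined through the ring carbon next to the ring nitrogen. Neither C3 nor C7 carries a ring. On the right, `c1ccc([C:1]2=[N:8][CH2:3][C:2](c3ccccn3)=[CH:7]2)cc1` holds a five-membered ring with one nitrogen in it. In that new ring, C1 carries the phenyl ring and C2 carries the pyridine ring. Two bonds form, C1-C7 and C3-C2. C3 and C2 are then neighbours, and so are C1 and C7. C7-C2 and C1-N8 are each drawn triple on the left and double on the right. The hydrogen on C7 and the two hydrogens on C3 are drawn in the same places on both sides.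

The step drawn here, read from left to right, is a 1,3-dipolar cycloaddition of a nitrile ylide to an alkyne.

Two conventions apply to the path. The level is B3LYP-D3(BJ)/def2-SVP in the gas phase and the energies are given in electronic energy, unless something else is named; a barrier is counted from the complex of the two partners. Bond orders are Wiberg bond orders in the IAO basis and charges are IAO charges. The path runs in one stage.

The atoms to look at are C1 with C7, and C3 with C2. In the calculation, 1% into the stretch of the path in which the bonds change, the electronic energy at B3LYP-D3(BJ)/def2-SVP in the gas phase stands at 6.6 kcal/mol above the complex of the two partners; C1-C7 is 2.65 Å long (bond order 0.08), C3-C2 is 2.98 Å long (0.04).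

Where along this stretch does the transition state lie? The transition state lies at 28% of the stretch of the path in which the bonds change.

How high does the path stand at that point? The climb comes out as a barrier of 8.9 kcal/mol at B3LYP-D3(BJ)/def2-SVP in the gas phase, in electronic energy, above the complex of the two partners. Beside it stands a barrier of 10.9 kcal/mol at ωB97M-V/def2-TZVP//B3LYP-D3(BJ)/def2-SVP in the gas phase, in electronic energy, above the complex of the two partners.

How far have the two forming bonds come at the transition state? The two forming bonds have made 17% of their change in bond order at the transition state, on average: by that measure (under 40% early, over 60% late) it is early; where it lies on the way, in per cent of the stretch, is another measure.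

How long are C1-C7 and C3-C2 where the stretch closes? In the calculation, 100% into the stretch of the path in which the bonds change, the electronic energy at B3LYP-D3(BJ)/def2-SVP in the gas phase stands at 65.1 kcal/mol below the complex of the two partners; C1-C7 is 1.60 Å long (bond order 1.03), C3-C2 is 1.55 Å long (0.97).

The point at 100% of that stretch is not the path's end: its energy stands 26.3 kcal/mol above the minimum at the product end of the path. The calculation gives a reaction energy of -91.4 kcal/mol at B3LYP-D3(BJ)/def2-SVP in the gas phase, in electronic energy, between the minima at the two ends of the path.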